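Let us start with the groups on the ring, as you see them drawn: `CC(C)O/C=[C:1]1/[CH2:9][C:3](=O)[O:5]1>>CC(C)OC=[C:1]=[CH2:9].O=[C:3]=[O:5]`. What sits on the reacting atoms? C1 carries a double bond out of the ring to a carbon that bears an isopropoxy group. C9 is a methylene group, C3 is the carbonyl carbon and O5 is the ring oxygen, so these four atoms make a four-membered ring. Which bonds change? C9-C3 breaks, O5-C1 breaks, C9-C1 rises to a double bond and C3-O5 gains double-bond character.

As drawn, from left to right, this step is a loss of carbon dioxide from a 4-alkylidene beta-lactone to an allene.

What should that cost you? The forecaster reasoned that the isopropoxy oxygen would stabilize positive charge developing at C1 as O5 leaves, which is probably mistaken, since that oxygen donates into the alkene's π system and not into the in-plane orbital that empties at C1. On the forecaster's premise, a barrier under that of a plain saturated beta-lactone would be expected. The forecaster argued that forming an allene and breaking a carbon-carbon bond in the same step would push the barrier back up. The forecaster reasoned that losing the four-membered ring and forming carbon dioxide would carry the step downhill. It thought that the allene product would give part of that gain back.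

So how high is the barrier? The level is ωB97M-V/def2-TZVP//B3LYP-D3(BJ)/def2-SVP in the gas phase and the energies are given in electronic energy, unless something else is named; a barrier is counted from the reactant at its lowest located minimum. The calculation gives a 52.4 kcal/mol barrier in electronic energy above the reactant at its lowest located minimum at ωB97M-V/def2-TZVP//B3LYP-D3(BJ)/def2-SVP in the gas phase. The blind forecast of 38.0 kcal/mol for the barrier in electronic energy above the reactant at its lowest located minimum at ωB97M-V/def2-TZVP//B3LYP-D3(BJ)/def2-SVP in the gas phase lies 14.4 kcal/mol under the calculated value.

What happens at other levels on the same structures? Keeping the structures of the saddle point and of the minima on both sides as B3LYP-D3(BJ)/def2-SVP gave them, the barrier in electronic energy above the reactant at its lowest located minimum in the gas phase is 47.5 kcal/mol at B3LYP-D3(BJ)/def2-SVP, 44.7 kcal/mol at B3LYP-D3(BJ)/def2-TZVP, 53.1 kcal/mol at PBE0-D3(BJ)/def2-SVP, 51.1 kcal/mol at ωB97X-D/6-311+G(d,p) and 52.4 kcal/mol at ωB97M-V/def2-TZVP. Now take the shifts one at a time: in electronic energy in the gas phase, the change from B3LYP-D3(BJ)/def2-SVP to B3LYP-D3(BJ)/def2-TZVP//B3LYP-D3(BJ)/def2-SVP lowers the barrier, counted from the reactant at its lowest located minimum, by 2.8 kcal/mol. Next, in electronic energy in the gas phase, the change from B3LYP-D3(BJ)/def2-SVP to PBE0-D3(BJ)/def2-SVP//B3LYP-D3(BJ)/def2-SVP raises the barrier, counted from the reactant at its lowest located minimum, by 5.6 kcal/mol. And the third comparison: in electronic energy in the gas phase, the change from B3LYP-D3(BJ)/def2-SVP to ωB97X-D/6-311+G(d,p)//B3LYP-D3(BJ)/def2-SVP raises the barrier, counted from the reactant at its lowest located minimum, by 3.6 kcal/mol.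

And if you surround the molecule with a continuum? Going from the gas phase to a conductor-like polarizable continuum model of acetonitrile at B3LYP-D3(BJ)/def2-SVP, in electronic energy, lowers the barrier, counted from the reactant at its lowest located minimum, by 1.2 kcal/mol. Stay with that solvent and change the model: going from the gas phase to the SMD (solvation model based on density) continuum model of acetonitrile at B3LYP-D3(BJ)/def2-SVP, in electronic energy, moves the barrier, counted from the reactant at its lowest located minimum, by 0.8 kcal/mol, which counts as about the same. Change the solvent: going from the gas phase to a conductor-like polarizable continuum model of toluene at B3LYP-D3(BJ)/def2-SVP, in electronic energy, moves the barrier, counted from the reactant at its lowest located minimum, by 0.6 kcal/mol, which counts as about the same. Change the model once again: going from the gas phase to the SMD (solvation model based on density) continuum model of toluene at B3LYP-D3(BJ)/def2-SVP, in electronic energy, moves the barrier, counted from the reactant at its lowest located minimum, by 0.3 kcal/mol, which counts as about the same.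

Where does the step lead? The path ends with a reaction energy of -2.8 kcal/mol in electronic energy between the minima at the two ends of the path at ωB97M-V/def2-TZVP//B3LYP-D3(BJ)/def2-SVP in the gas phase. The step also shows a reaction energy of -4.2 kcal/mol in electronic energy between the minima at the two ends of the path at B3LYP-D3(BJ)/def2-SVP in the gas phase. The products have a reaction energy of -0.2 kcal/mol in electronic energy between the separate, relaxed molecules of the two sides at ωB97M-V/def2-TZVP//B3LYP-D3(BJ)/def2-SVP in the gas phase. The blind forecast of -14.0 kcal/mol for the reaction energy in electronic energy between the separate, relaxed molecules of the two sides at ωB97M-V/def2-TZVP//B3LYP-D3(BJ)/def2-SVP in the gas phase lies 13.8 kcal/mol under the calculated value.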